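`c1ccc([N-:4][N+:1]#[CH:8])cc1.COC(=O)[C:7]#[N:3]`

Two bonds have to be made, C8-N3 and N4-C7, in this reaction: `c1ccc([N-:4][N+:1]#[CH:8])cc1.COC(=O)[C:7]#[N:3]>>COC(=O)[c:7]1[n:4](-c2ccccc2)[n:1][cH:8][n:3]1`. The step drawn here, read from left to right, is a 1,3-dipolar cycloaddition of a nitrile imine to a nitrile.

The nitrile imine `[CH:8]#[N+:1][N-:4]c1ccccc1` is an open chain of three atoms, N4, N1 and C8. N4 carries a phenyl ring and a formal negative charge. N1, in the middle, carries a formal positive charge and is joined to C8 by a triple bond. C8, at the far end of the chain, bears one hydrogen.

The nitrile `COC(=O)[C:7]#[N:3]` is a small molecule with a cyano group, C7 triple-bonded to N3, and a methyl ester group on C7. N3 is the end atom of that molecule, with C7 as its one neighbour.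

The product `COC(=O)[c:7]1[n:3][cH:8][n:1][n:4]1-c1ccccc1` is a single neutral molecule built on a five-membered ring of three nitrogens and two carbons, running C7, N4, N1, C8, N3 and back to C7. The new bond C8-N3 joins the hydrogen-bearing carbon of the nitrile imine to the nitrile nitrogen. The new bond N4-C7 joins the phenyl-bearing nitrogen to the ester-bearing carbon, which puts the phenyl ring and the ester group on neighbouring ring atoms.

No pair of atoms is pulled apart outright. What is gone is the two triple bonds: C8-N1 and N3-C7 are each drawn as ring bonds on the product side. The formal charges at N4 and N1 are gone as well.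

Electronic energies in the gas phase are used throughout; one set of geometries, optimised at B3LYP-D3(BJ)/def2-SVP, serves both levels; reaction energies are differences between the separate, relaxed molecules of the two sides. For this step the calculation gives a reaction energy of -83.8 kcal/mol at B3LYP-D3(BJ)/def2-SVP and of -76.0 kcal/mol at B3LYP-D3(BJ)/def2-TZVP: a shift of +7.8 kcal/mol. Among the 63 steps counted for this class, shifts run from +8.1 kcal/mol to +10.5 kcal/mol in eight cases of ten, with a median of +9.2 kcal/mol; this step, one of those counted, lies under that span. As to a further step of the class, add 9.2 kcal/mol to its reaction energy at B3LYP-D3(BJ)/def2-SVP to estimate the one at B3LYP-D3(BJ)/def2-TZVP, with a margin of 1.3 kcal/mol, as far as that span reaches from the median; such a margin covers the move from one level to the other and says nothing of the error left at the second. On this step: -83.8 kcal/mol plus 9.2 kcal/mol gives -74.6 kcal/mol, where B3LYP-D3(BJ)/def2-TZVP gives -76.0 kcal/mol, 1.4 kcal/mol away, outside the margin.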